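The one new bond in `CC(C)O[C:2](/[CH:5]=[N:8]/C)=[N+:3]=[N-:9]>>CC(C)O[c:2]1[cH:5][n:8](C)[n:9][n:3]1` is N8-N9, and no bond is broken outright. Three bonds that stay in place change instead, with the product read in its Kekulé form: the bond order of C5-C2 goes up, and that of N8-C5 and of C2-N3 goes down. In the open chain, C2 carries the isopropoxy group and two branches. One branch runs through C5 to N8, which bears the methyl group; the other runs through N3 to N9. N3 has a formal positive charge and N9 a formal negative one, and the drawn product has neither. Joining N8 to N9 closes a five-membered ring of C2, C5, N8, N9 and N3.

The step drawn here, read from left to right, is a ring closure of an alpha-diazoimine to a 1,2,3-triazole.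

The saddle point and the minima on both sides were optimised at B3LYP-D3(BJ)/def2-SVP, and every other level named below is a single point on those structures. How high is the barrier at the level of the geometry, and what do the other levels give for this same saddle point?

What follows is electronic energy at B3LYP-D3(BJ)/def2-SVP in the gas phase wherever nothing else is named, with each barrier counted from the reactant at its lowest located minimum. For this step the calculation finds a barrier in electronic energy above the reactant at its lowest located minimum at B3LYP-D3(BJ)/def2-SVP in the gas phase that comes to 6.6 kcal/mol.

The next level keeps the basis set in its name. On the same structures, the step has a barrier in electronic energy above the reactant at its lowest located minimum at B3LYP/def2-SVP//B3LYP-D3(BJ)/def2-SVP in the gas phase that comes to 7.8 kcal/mol.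

The last level has another functional and another basis set in its name. There the same saddle point carries a barrier in electronic energy above the reactant at its lowest located minimum at ωB97X-D/6-311+G(d,p)//B3LYP-D3(BJ)/def2-SVP in the gas phase that comes to 8.5 kcal/mol.

What separates the open chain from the closed ring at each level? The level of the geometry has a -31.9 kcal/mol reaction energy in electronic energy between the separate, relaxed molecules of the two sides at B3LYP-D3(BJ)/def2-SVP in the gas phase. The next level brings a -31.7 kcal/mol reaction energy in electronic energy between the separate, relaxed molecules of the two sides at B3LYP/def2-SVP//B3LYP-D3(BJ)/def2-SVP in the gas phase. The last one comes to a -34.9 kcal/mol reaction energy in electronic energy between the separate, relaxed molecules of the two sides at ωB97X-D/6-311+G(d,p)//B3LYP-D3(BJ)/def2-SVP in the gas phase.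

How far does each barrier stand from the one at the level of the geometry? Set against B3LYP-D3(BJ)/def2-SVP, B3LYP/def2-SVP//B3LYP-D3(BJ)/def2-SVP raises the barrier, counted from the reactant at its lowest located minimum, by 1.1 kcal/mol, both in electronic energy in the gas phase. For the last level, set against B3LYP-D3(BJ)/def2-SVP, ωB97X-D/6-311+G(d,p)//B3LYP-D3(BJ)/def2-SVP raises the barrier, counted from the reactant at its lowest located minimum, by 1.9 kcal/mol, both in electronic energy in the gas phase.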